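`C[N:6]=[N+:9]=[N-:4].C[C:1]#[C:8]c1ccccc1Cl`

A methyl group sits on N6, one end of the three-nitrogen chain of the azide `C[N:6]=[N+:9]=[N-:4]`, while N4 at the other end bears no substituent. In the alkyne `C[C:1]#[C:8]c1ccccc1Cl`, C1 carries a methyl group and C8 carries a phenyl ring with chlorine on the ring carbon next to the point of attachment. The reaction as drawn is `C[N:6]=[N+:9]=[N-:4].C[C:1]#[C:8]c1ccccc1Cl>>C[n:6]1[n:9][n:4][c:8](-c2ccccc2Cl)[c:1]1C`. The step drawn here, read from left to right, is a 1,3-dipolar cycloaddition of an azide to an alkyne. In the azide, N9 is the central nitrogen of the chain, with a formal positive charge, and N4 has a formal negative charge. The alkyne contributes C1 and C8, joined by a triple bond. The product `C[c:1]1[c:8](-c2ccccc2Cl)[n:4][n:9][n:6]1C` is a single molecule, a triazole, whose five-membered ring consists of N6, N9, N4, C8 and C1. Two bonds are new on the product side. N6-C1 forms between the nitrogen and the carbon that bear the methyl groups, and N4-C8 forms between the unsubstituted end nitrogen and the carbon that bears the chlorophenyl group. No bond is gone outright: C1-C8, triple in the alkyne, is a ring bond of the product, as are N6-N9 and N9-N4. The formal charges of N9 and N4 are absent from the product as drawn. Electronic energies in the gas phase are used throughout; only the level of the energy changes: the geometries are those of B3LYP-D3(BJ)/def2-SVP; each reaction energy is taken between the separate, relaxed molecules of the two sides. From M06-2X/def2-TZVP to ωB97M-V/def2-TZVP this step's reaction energy goes from -70.4 kcal/mol to -74.4 kcal/mol; the shift is -4.0 kcal/mol. Within the class, over 427 counted steps, the median shift is -3.5 kcal/mol and eight of ten fall between -4.5 kcal/mol and -3.1 kcal/mol; this step, one of those counted, lies inside that span. For a further step in this class, the reaction energy at ωB97M-V/def2-TZVP is estimated as the one at M06-2X/def2-TZVP less 3.5 kcal/mol; the margin is 1.0 kcal/mol, that span's farthest reach from its median; that margin is on the change of level alone. Applied to this step, the rule turns -70.4 kcal/mol into -73.9 kcal/mol (less 3.5 kcal/mol); the calculation at ωB97M-V/def2-TZVP has -74.4 kcal/mol; the difference, 0.5 kcal/mol, is inside the margin.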